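For `C=[CH:4][C:2](=O)/[CH:9]=[N:1]/C>>C=[CH:4][CH:9]1[N:1](C)[C:2]1=O`, the bonds to be made are C9-C4 and C2-N1 and the bond to be broken is C2-C4: how high is the barrier of this step, and what margin belongs on a further step of its class?

The class of this step gathers steps that start from one molecule, drawn from a public data set and recomputed at one level, in each of which, as here, a carbon-carbon bond forms, a carbon-nitrogen bond forms, a carbon-carbon bond breaks and a carbon-nitrogen double bond becomes a single bond. Membership goes by the changing bonds and by which of them share an atom, not by what else the molecule bears; the largest member has 10 non-hydrogen atoms.

The reactant is one open-chain molecule, a ketone whose carbonyl carbon C2 carries two carbon substituents. One is the vinyl group, joined through C4, which bears one hydrogen and a methylene end. The other is C9, which bears one hydrogen and is double-bonded to N1, an imine nitrogen with a methyl group. C2-C4 breaks and C9-C4 forms, so the vinyl group stands on C9 in the product. C9-N1 drops to a single bond. C2-N1 forms between the carbonyl carbon and the nitrogen. The product is an aziridinone: what is new in it is a ring of three atoms, C2, C9 and N1, with the carbonyl at C2 and the vinyl group at C9 beside its hydrogen. At the saddle point the reacting atoms C2, C4, C9 and N1 form a ring of four atoms.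

Both barriers count from the minimum at the reactant end of the path, at B3LYP-D3(BJ)/def2-SVP in the gas phase, with geometries and harmonic frequencies of that level; in this class one molecule passes through the saddle point. At absolute zero the vibrations still hold energy, the zero-point energy; its change up to the saddle point corrects the electronic barrier. This step's barrier goes from 80.4 kcal/mol in electronic energy to 77.2 kcal/mol with zero-point energy: by -3.2 kcal/mol. 99 of this class's steps give a median correction of -2.4 kcal/mol; their middle four fifths span -3.3 kcal/mol to -1.5 kcal/mol; the step told here lies inside that range. A margin of 0.9 kcal/mol around the electronic barrier less 2.4 kcal/mol took in at least four in five of these steps: keep it for a further step. Here: 78.0 kcal/mol with the median correction, 77.2 kcal/mol by the calculation: 0.8 kcal/mol apart, inside the margin.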